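`CC[C:6](C)=[N+:4]=[N-:5].C[C:3]#[C:8]c1ccoc1`

Start with the drawing. C6 carries a methyl group and an ethyl group and is double-bonded to N4. N4 stands in the middle of a three-atom chain and bears the formal positive charge. N5 is the end of the chain and bears the formal negative charge. On the other molecule, C3 carries a methyl group. C8 carries a furan ring, five atoms with one oxygen, joined through a ring carbon. C3 and C8 share the triple bond. I write the step out: `CC[C:6](C)=[N+:4]=[N-:5].C[C:3]#[C:8]c1ccoc1>>CC[C@@:6]1(C)[N:4]=[N:5][C:3](C)=[C:8]1c1ccoc1`.

The step drawn here, read from left to right, is a 1,3-dipolar cycloaddition of a diazo compound to an alkyne.

Now I read off what has to change. C6 and N5 are the two ends of the chain. C3 and C8 are the two ends of the triple bond. The product joins them in pairs: C6 to C8, N5 to C3. So two bonds form, C6-C8 and N5-C3. C6-N4 drops to a single bond. C8-C3 drops to a double bond. The product ring holds five atoms: C6, N4, N5, C3 and C8. C6 now has four neighbours: the methyl carbon, the ethyl carbon, N4 and C8. The furan ring stays on C8, and the methyl group stays on C3. That is my map of the step. I commit to it.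

Next I want energies and bond orders, so I fix how to read them. Unless the sentence names something else, read every energy as electronic energy at B3LYP-D3(BJ)/def2-SVP in the gas phase and every barrier as measured from the complex of the two partners. Bond orders are Wiberg bond orders in the IAO basis.

Now I walk the path from the reactant side. The atoms to watch are C6, C8, N5 and C3. 3% into the stretch of the path in which the bonds change, the electronic energy at B3LYP-D3(BJ)/def2-SVP in the gas phase stands at 10.5 kcal/mol above the complex of the two partners; C6-C8 is 2.68 Å long (bond order 0.05), N5-C3 is 2.56 Å long (0.07).

Where does the transition state lie? The transition state is reached at 32% of the stretch of the path in which the bonds change.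

How high does the path reach there? The calculation gives a barrier that comes to 17.5 kcal/mol above the complex of the two partners, in electronic energy at B3LYP-D3(BJ)/def2-SVP in the gas phase. Beside it stands a barrier that comes to 18.4 kcal/mol above the complex of the two partners, in electronic energy at ωB97M-V/def2-TZVP//B3LYP-D3(BJ)/def2-SVP in the gas phase.

How far have the two forming bonds come at that point, early or late? Early or late is judged here by the bond orders: on average the two forming bonds have come 25% of their way at the transition state (early under 40%, late over 60%), which makes it early; the place on the way, in per cent of the stretch, is a second measure. The path has a single stage.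

I go on past the saddle point. Again I read C6-C8 and N5-C3. 75% into the stretch of the path in which the bonds change, the electronic energy at B3LYP-D3(BJ)/def2-SVP in the gas phase stands at 11.5 kcal/mol below the complex of the two partners; C6-C8 is 1.82 Å long (bond order 0.79), N5-C3 is 1.76 Å long (0.81). The path goes on beyond the point at 75% of that stretch: the energy there is still 37.7 kcal/mol above the minimum at the product end of the path. The calculation finds a -49.2 kcal/mol reaction energy between the minima at the two ends of the path, in electronic energy at B3LYP-D3(BJ)/def2-SVP in the gas phase.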